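`O=Cc1ccc([C:9]2=[CH:5][C:1](=[O:8])[C:10](=[O:6])[O:2]2)cc1>>O=Cc1ccc([C:9]([CH:5]=[C:1]=[O:8])=[O:2])cc1.[C-:10]#[O+:6]`

`CCc1ccc([C:9]2=[CH:5][C:1](=[O:8])[C:10](=[O:6])[O:2]2)cc1>>CCc1ccc([C:9]([CH:5]=[C:1]=[O:8])=[O:2])cc1.[C-:10]#[O+:6]`

The pair shown is made of two reactions of a single class: each time, from left to right as drawn, a loss of carbon monoxide from a furan-2,3-dione to an alpha-oxoketene.

The formyl member and the ethyl member share one reacting core. In both, the left-hand side is a single molecule built on a five-membered ring of four carbons and one oxygen, with two adjacent ring carbonyl groups and one ring carbon-carbon double bond. Around that ring, O2 links C9 to C10, C10 bears O6, C1 bears O8, and C5 stands between C1 and C9. The right-hand side of each reaction holds two molecules: an open-chain alpha-oxoketene and carbon monoxide, the latter made up of C10 and O6. Two bonds break, O2-C10 and C10-C1, and the ring is gone. No bond joins a pair of atoms that was unbonded on the left-hand side. O2-C9 rises to a double bond, which makes C9 a ketone carbon. C1-C5 rises to a double bond, which completes the ketene unit of C5, C1 and O8. C5-C9 drops to a single bond. C10-O6, a double bond on the left-hand side, is a triple bond on the right-hand side. The one group changed is the substituent on the benzene ring: a formyl group in the formyl member, an ethyl group in the ethyl member. On both sides, C9 bears this benzene ring, and the group stands on the ring carbon para to C9. It sits further off, neither on an atom whose bonds change nor next to one.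

The four numbers rest on the structures optimised at B3LYP-D3(BJ)/def2-SVP; the reaction energies compared are electronic ones, for the gas phase; reaction energies are ranked with their signs, the more negative being the lower, and not ranked at 1.0 kcal/mol or less apart; for both members the reaction energy is taken between the separate, relaxed molecules of the two sides, right-hand side less left-hand side. Taken at M06-2X/def2-TZVP, the reaction energy is 14.6 kcal/mol in the formyl member's case and 15.6 kcal/mol in the ethyl member's; the two differ by 1.0 kcal/mol: too close to call. At ωB97M-V/def2-TZVP the formyl member shows a reaction energy of 13.7 kcal/mol, the ethyl member one of 14.8 kcal/mol: a difference of 1.1 kcal/mol, and the formyl member lies lower. The ethyl member's reaction energy less the formyl member's equals the energy of an exchange on paper, in which the ethyl member's reaction runs forwards and the formyl member's backwards. The step from M06-2X/def2-TZVP to ωB97M-V/def2-TZVP changes the reaction energy of the formyl member by -0.9 kcal/mol and that of the ethyl member by -0.8 kcal/mol; that takes the difference from +1.0 kcal/mol to +1.1 kcal/mol: a change of 0.1 kcal/mol. From 284 reactions of this class 391 pairs were formed and counted: this change of level shifts a reaction energy by 0.7 kcal/mol and the difference within a pair by 0.2 kcal/mol, median sizes; in eight pairs out of ten the difference changes by at most 0.8 kcal/mol; a lower member can be named at M06-2X/def2-TZVP in 229 pairs: at ωB97M-V/def2-TZVP the same member is lower in 212, the other in none, and the call is too close in 17; the pairs counted for the class include this pair. Given a further pair from this class, the difference at M06-2X/def2-TZVP is kept as the estimate at ωB97M-V/def2-TZVP, with 0.8 kcal/mol either way covering eight cases out of ten; of the 229 ranked pairs the ranking survives in 212; single reaction energies are shifted at least twice as much, 0.7 kcal/mol against 0.2 kcal/mol in the median; agreement between the two settings is counted; the accuracy of either level is a separate matter. Carried over unchanged, this pair's difference would be off by 0.1 kcal/mol, within the 0.8 kcal/mol allowed; at M06-2X/def2-TZVP no lower member can be named, while at ωB97M-V/def2-TZVP the formyl member lies lower.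

How often such an estimate holds was counted on some computed cases of the class; for further cases it may hold less often.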